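The bonds to make and break on this step go by the atom labels in `N#CC[N:7]=[N+:3]=[N-:2].CO[C:8](C)=[CH2:4]>>CO[C@:8]1(C)[N:7](CC#N)[N:3]=[N:2][CH2:4]1`. As drawn, from left to right, this step is a 1,3-dipolar cycloaddition of an azide to an alkene. Two bonds form: N7-C8 and N2-C4. Nothing has to break outright, because the new links are paid for by double bonds. N7-N3 drops to a single bond, and C8-C4 drops to a single bond. Between N3 and N2 the drawing shows a double bond on each side of the arrow.

The azide is a small molecule. Its three nitrogens run in a chain, N7, N3, N2. N7 carries a methylene group, and that methylene carries the cyano group, which stays out of the bond changes. As drawn, N3 bears a formal plus charge and N2 a formal minus charge. N7 and N2 are the two ends of the chain, and each end takes one new partner. N3, in the middle, takes none.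

The alkene has two quite different ends. C4 is a bare methylene end with two hydrogens. C8 has no hydrogen: it carries a methoxy group through its oxygen, and a methyl group. The drawing joins N7, the nitrogen with the substituent, to C8, and the end nitrogen N2 to the methylene carbon C4.

What is new in the product is a five-membered ring of N7, N3, N2, C4 and C8, with no formal charges left. C8 now bears four different groups and is drawn as a stereocentre, and N7 keeps its cyano-bearing methylene group.

Both barriers are electronic energies in the gas phase, counted from the separated molecules, on geometries from B3LYP-D3(BJ)/def2-SVP. This step's barrier is 10.7 kcal/mol at B3LYP-D3(BJ)/def2-SVP and 15.1 kcal/mol at B3LYP-D3(BJ)/def2-TZVP: it moves by +4.4 kcal/mol. Eight of ten of the 443 steps of its class computed alike show a move between +3.4 kcal/mol and +5.3 kcal/mol, with a median of +4.2 kcal/mol: this step lies inside that span. What to allow for on a next step of this class computed alike: 1.1 kcal/mol around the barrier at B3LYP-D3(BJ)/def2-SVP with the class's median added, as in eight of ten or more of these steps. For this step the sum is 14.9 kcal/mol and the barrier at B3LYP-D3(BJ)/def2-TZVP 15.1 kcal/mol: 0.2 kcal/mol apart, within the allowance.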